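`[N-:3]=[N+:9]=[O:6].N#CCOC(=O)[CH:1]=[CH2:8]`

The ring in which the bonds change holds five reacting atoms at the saddle point, O6, N9, N3, C8 and C1, in the reaction `[N-:3]=[N+:9]=[O:6].N#CCOC(=O)[CH:1]=[CH2:8]>>N#CCOC(=O)[C@@H:1]1[O:6][N:9]=[N:3][CH2:8]1`. The step drawn here, read from left to right, is a 1,3-dipolar cycloaddition of nitrous oxide to an alkene.

What is the three-atom partner? Nitrous oxide is drawn as an unbranched chain, N3, N9, O6. N3 is the terminal nitrogen and bears the formal negative charge. N9 is the central nitrogen and bears the formal positive charge. O6 is the terminal oxygen, and N9 is drawn with a double bond to each of its two neighbours.

What is the alkene? It is an acrylate ester with the carbon-carbon double bond C1-C8. C8 is the terminal methylene carbon with its two hydrogens. C1 bears one hydrogen and the ester group. The alkoxy oxygen of the ester carries a methylene group, and that methylene carries the cyano group. The ester carbonyl and the cyano group are drawn alike on both sides of the arrow.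

Which atoms of the two molecules join? Each end of the chain meets one alkene carbon: O6-C1 forms at the carbon with the ester group, and N3-C8 forms at the methylene end.

What becomes of the bonds already there? O6-N9 drops to a single bond, and C1-C8 drops to a single bond. N3-N9 is drawn as a double bond on both sides of the arrow.

What is new in the product? It is a neutral five-membered ring of one oxygen, two nitrogens and two carbons, with both formal charges gone. C1 now bears O6, and it is a stereocentre, drawn in one configuration. C8 is now a ring methylene bearing N3.

Counted from the separated molecules; in this class two molecules meet at the saddle point; all at B3LYP-D3(BJ)/def2-SVP in the gas phase, the geometries and harmonic frequencies too. Zero-point energy is what a molecule's vibrations keep at absolute zero; a barrier takes in its change from starting point to saddle point. The barrier goes from 23.5 kcal/mol in electronic energy to 24.6 kcal/mol with zero-point energy: by +1.1 kcal/mol. 76 reactions counted for the class: a median correction of +0.8 kcal/mol, four in five between +0.5 kcal/mol and +1.1 kcal/mol. Adding 0.8 kcal/mol to the electronic barrier of each of these reactions gave the one with zero-point energy to within 0.3 kcal/mol in at least four cases in five: the margin to keep. This reaction's own sum, 24.3 kcal/mol, misses the computed 24.6 kcal/mol by 0.3 kcal/mol: inside the margin.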